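Let us read the step as drawn: `C/[N:4]=[N+:2](\C)[N-:6]C(=O)C(F)(F)F.C/[CH:5]=[CH:9]/C>>C[N:4]1[N:2](C)[N:6](C(=O)C(F)(F)F)[C@@H:9](C)[C@@H:5]1C`. The step drawn here, read from left to right, is a 1,3-dipolar cycloaddition of an azimine to an alkene.

Which bonds have to be made and broken? N4-C5 forms and N6-C9 forms: those are the two new bonds, and you will find no bond that breaks outright. Two other bonds stay in place with a change of order. N4-N2 drops to a single bond, and C5-C9 drops to a single bond.

Now look at the azimine, a chain of three nitrogen atoms. What sits on each of them? N4, at one end of the chain, carries a methyl group and is joined by a double bond to N2. N2, the middle atom, carries the second methyl group and the formal positive charge. N6, at the other end, is joined to N2 by a single bond, carries the formal negative charge and bears a trifluoroacetyl group: a carbonyl carbon with a trifluoromethyl group on it. The two ends of the chain, N4 and N6, are the atoms that take on new partners; N2 receives no new bond.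

And the alkene? It is a chain of four carbons with the double bond between C5 and C9 in the middle. C5 and C9 each carry one hydrogen and one methyl group, and the two methyl groups stand trans across the double bond.

What is the product? A saturated five-membered ring of three nitrogen atoms and two carbon atoms, with no formal charges left: N4 now bears C5, and N6 now bears C9.

On geometries from B3LYP-D3(BJ)/def2-SVP throughout: electronic energies in the gas phase, with barriers from the separated molecules. The barrier of this step: 5.7 kcal/mol at B3LYP-D3(BJ)/def2-SVP; 14.7 kcal/mol at ωB97M-V/def2-TZVP; the move, +9.0 kcal/mol. For that change the class's median is +7.6 kcal/mol over 162 steps computed alike; eight of ten lie between +5.4 kcal/mol and +9.4 kcal/mol; this step lies inside that span. A next step of this class computed alike: its barrier at B3LYP-D3(BJ)/def2-SVP plus the class's median, give or take 2.2 kcal/mol, is what to expect at ωB97M-V/def2-TZVP: it held in eight of ten or more of these steps. For this step too the sum came within the allowance: 13.3 kcal/mol, 1.4 kcal/mol from its barrier at ωB97M-V/def2-TZVP; with nothing added the two barriers lie 9.0 kcal/mol apart; this step is itself among the 162 steps counted.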